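At the reactant end of the path stand two separate molecules, and on the page they are easy to read. One is the ketene `CC(C)[C:3](C)=[C:5]=O`. Its C3 carries a methyl group and an isopropyl group and is double-bonded to C5, and C5 is double-bonded in turn to its own oxygen. The other is cyclopropanecarbaldehyde, `C1CC1[CH:1]=[O:2]`, where C1 is the aldehyde carbon, with a hydrogen and the cyclopropyl ring on it, and O2 is the carbonyl oxygen.

The target is `CC(C)[C@@:3]1(C)[C:5](=O)[O:2][C@H:1]1C1CC1`, a four-membered lactone. Nothing leaves: the product holds every atom of both molecules. Walk around its ring and you go from C3 to C5, from C5 to O2, from O2 to C1 and from C1 back to C3. Two bonds form, C3-C1 and C5-O2. C3-C5 drops to a single bond, and C1-O2 drops to a single bond. In the drawn product C3 is a quaternary carbon, with methyl, isopropyl, C5 and C1 around it. C5 keeps its double bond to the outer oxygen, which becomes the lactone carbonyl.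

A synthetic chemist wants a few things from this path. How high is the climb? Where does the transition state lie? Do the two new bonds change together, or one after the other? And is there an intermediate to worry about on the way to the lactone?

Some housekeeping comes next. The level is B3LYP-D3(BJ)/def2-SVP in the gas phase and the energies are given in electronic energy, unless something else is named; a barrier is counted from the complex of the two partners. For the bonds, the bond orders are of Wiberg's kind, in the IAO basis.

The two gaps to watch are C3 to C1 and C5 to O2, the ring bonds in the making. At 25% of the stretch of the path in which the bonds change the electronic energy at B3LYP-D3(BJ)/def2-SVP in the gas phase is 27.7 kcal/mol above the complex of the two partners, with C3-C1 at 2.64 Å (bond order 0.16), C5-O2 at 1.74 Å (0.45).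

Next, look for the top of the path. The transition state lies at 31% of the stretch of the path in which the bonds change, and judged by how far the bond changes have come, the transition state is central.

How high is that top? The calculation finds a barrier in electronic energy above the complex of the two partners at B3LYP-D3(BJ)/def2-SVP in the gas phase that comes to 28.5 kcal/mol. Beside it stands a barrier in electronic energy above the complex of the two partners at ωB97M-V/def2-TZVP//B3LYP-D3(BJ)/def2-SVP in the gas phase that comes to 31.3 kcal/mol.

Which of the two new bonds has come further at that point? At the transition state, C3-C1 is less advanced than C5-O2.

And over the whole path, do they move as a pair or one after the other? C5-O2 reaches half of its change at 28% of the stretch of the path in which the bonds change, and C3-C1 reaches half of its change at 48% of that stretch.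

Walking on toward the product end, look once more at the same two gaps and at the energy. At 75% of the stretch of the path in which the bonds change the electronic energy at B3LYP-D3(BJ)/def2-SVP in the gas phase is 12.6 kcal/mol above the complex of the two partners, with C3-C1 at 1.93 Å (bond order 0.76), C5-O2 at 1.39 Å (0.95).

That leaves the question of an intermediate between the two molecules and the lactone. The path has a single stage.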